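The bonds to make and break are named here by their atom labels: `C[C:9]1=[C:2]([OH:5])[C:7](=O)NC1=O>>[H]/[O+:5]=[C-:2]/[C:9]1(C)C(=O)N[C:7]1=O`. Sorted by what happens to the bonds, this step stands with steps that start from one molecule, from a public data set, recomputed at one level, in which likewise a carbon-carbon bond forms, a carbon-carbon bond breaks, a carbon-oxygen single bond becomes a double bond and a carbon-carbon double bond becomes a single bond. The class takes in which changing bonds share an atom and leaves out all else in a structure; in size the members go up to 10 non-hydrogen atoms.

The reactant is a five-membered ring of four carbons and one nitrogen. The nitrogen carries a hydrogen and stands between two ring carbonyl carbons, C7 and an unlabelled one. The remaining two ring atoms, C2 and C9, are joined by the ring's carbon-carbon double bond. C2 carries the hydroxy group through O5 and is bonded to C7. C9 carries a methyl group and is bonded to the unlabelled carbonyl carbon. The bond to make is C7-C9, between the carbonyl carbon C7 and the methyl-bearing ring carbon C9, two atoms that are both neighbours of C2 in the reactant. The bond to break is C7-C2, which takes C2 out of the ring. C2-C9 drops to a single bond and C2-O5 rises to a double bond. The product holds a new four-membered ring of C7, C9, the nitrogen and the other carbonyl carbon. C9 now has four carbon neighbours: C7, the other carbonyl carbon, the methyl carbon and C2. C2 stands outside the ring, bears C9 and O5, and carries a formal negative charge. O5 bears the hydrogen and a formal positive charge.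

B3LYP-D3(BJ)/def2-SVP for energies, geometries and harmonic frequencies alike, an ideal gas at 298.15 K and 1 atm; in this class one molecule passes through the saddle point, and barriers count from the minimum at the reactant end of the path. The Gibbs free energy of activation is the electronic barrier plus the changes in zero-point energy and thermal enthalpy, plus the entropy term, which is minus the temperature times the change in entropy. This step has an electronic barrier of 83.4 kcal/mol; in free energy it stands at 81.6 kcal/mol: a correction of -1.8 kcal/mol. The class is counted over 65 steps: their median correction is -1.3 kcal/mol, and four in five of them fall between -2.2 kcal/mol and -0.6 kcal/mol; the step told here lies inside that range. With only the electronic barrier of a further step in hand: take off 1.3 kcal/mol, keep 0.9 kcal/mol as margin; at least four of five counted steps lay inside. Applied here the rule yields 82.1 kcal/mol, the calculation 81.6 kcal/mol; that leaves 0.5 kcal/mol, which is inside the margin.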